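`CN=[C:5]=[C:9]([NH2:8])[CH3:7]`

Amino and methyl groups both sit on C9 in the step `CN=[C:5]=[C:9]([NH2:8])[CH3:7]>>C/N=[C:5](/[C-:9]=[NH2+:8])[CH3:7]`, and C5 next to it carries no hydrogen. Steps of two public data sets, computed anew, with the same pattern of forming, breaking and order-changing bonds between the same elements make up its class. The reactant `CN=[C:5]=[C:9]([CH3:7])[NH2:8]` is a ketenimine: a chain of nitrogen, C5 and C9 joined by two double bonds, with C5 as its central atom. The chain nitrogen carries a methyl group of its own, which is unlabelled and remains a spectator, since no bond to it changes. C9 has three neighbours, namely C5, C7 and N8. N8 is the nitrogen of the amino group and bears two hydrogens, and C7 is a methyl carbon with three hydrogens, joined to the rest of the molecule by C7-C9 alone. Four bonds change in the step. C7-C9 breaks and C7-C5 forms, so the methyl group passes from C9 to the neighbouring carbon C5 with its three hydrogens in place. C9-C5 drops to a single bond, and C9-N8 rises to a double bond. No hydrogen moves, and the bond from C5 to the chain nitrogen is drawn double on both sides. At the saddle point, three of the four labelled atoms, C5, C7 and C9, form a ring, and C9-N8 lies outside it. In the product `C/N=[C:5](\[CH3:7])[C-:9]=[NH2+:8]`, C5 bears the methyl group, the chain nitrogen and C9. C9 has two neighbours and a formal negative charge, and N8 has a formal positive charge. The two species are isomers, each neutral overall. Geometries from B3LYP-D3(BJ)/def2-SVP; on them electronic energies in the gas phase, barriers from the minimum at the reactant end of the path. 54.4 kcal/mol at B3LYP/def2-SVP, 53.8 kcal/mol at B3LYP-D3(BJ)/def2-SVP: this step's barrier moves by -0.6 kcal/mol between the two. Its class, 116 steps computed alike, has a median of -0.1 kcal/mol for that change, with eight of ten from -0.6 kcal/mol to +0.3 kcal/mol: this step lies at the lower edge of that span. The class's median move, -0.1 kcal/mol, is small: what counts on a next step of this class computed alike is the allowance: the barrier at B3LYP/def2-SVP with the median added came within 0.5 kcal/mol of the barrier at B3LYP-D3(BJ)/def2-SVP in eight of ten or more of these steps. For this step the sum is 54.3 kcal/mol and the barrier at B3LYP-D3(BJ)/def2-SVP 53.8 kcal/mol: 0.5 kcal/mol apart, within the allowance; with nothing added the two barriers lie 0.6 kcal/mol apart; this step is one of the 116 steps counted.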